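Groups first, as drawn. In the nitrile oxide `N#C[C:2]#[N+:9][O-:6]`, C2 carries a cyano group and is triply bonded to N9. N9 holds the formal plus charge and is bonded to O6, which holds the formal minus charge. The other molecule is the alkene `CO/[CH:3]=[CH:1]\C`. C3 carries a methoxy group and a hydrogen, C1 carries a methyl group and a hydrogen, and the methoxy and methyl groups are drawn on the same side of the double bond between C3 and C1.

So there are four atoms to watch at the ends: C2 and O6 in the nitrile oxide, with N9 between them, and C1 and C3 in the alkene. Written out whole, the step is `N#C[C:2]#[N+:9][O-:6].CO/[CH:3]=[CH:1]\C>>CO[C@H:3]1[O:6][N:9]=[C:2](C#N)[C@H:1]1C`.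

Two bonds form in this step. C2-C1 forms, joining the cyano-bearing carbon to the methyl-bearing alkene carbon, and O6-C3 forms, joining the oxygen to the methoxy-bearing carbon. C2-N9 drops to a double bond, and C1-C3 drops to a single bond. The product as drawn carries no formal charge on N9 or O6.

That product is `CO[C@H:3]1[O:6][N:9]=[C:2](C#N)[C@H:1]1C`, an isoxazoline. Its five-membered ring runs C3, O6, N9, C2, C1 and back to C3. The cyano group stays on C2, now a ring carbon double-bonded to N9, and its own triple bond is drawn the same on both sides. The methyl group stays on C1, the ring neighbour of C2. The methoxy group stays on C3, which stands between O6 and C1. C1 and C3 each keep their hydrogen, and both are drawn as stereocentres.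

This reaction's class has a card, which rests on 43 reactions of our own computing; each is, as drawn, a 1,3-dipolar cycloaddition of a nitrile oxide to an alkene, and has a path that joins its two ends; all of them pair a nitrile oxide with a (Z)-1,2-disubstituted alkene, and vary in the group on the nitrile oxide's carbon and in the (Z) group across the double bond from the methyl group. Energies are electronic energies at ωB97M-V/def2-TZVP//B3LYP-D3(BJ)/def2-SVP in the gas phase; a barrier counts from the separated molecules. On the card the middle eight tenths of the barriers run from 7.0 kcal/mol to 14.9 kcal/mol, around a median of 10.3 kcal/mol. The card's test on itself: each member is left out in turn and given the median of the others; the mean absolute error is 2.7 kcal/mol, and 37% of the estimates lie within two kcal/mol. Left out in its turn, this reaction is given 10.3 kcal/mol. Its calculated barrier is 8.7 kcal/mol. Against the card's middle eight tenths this barrier lies inside the span. The estimate is 1.6 kcal/mol too high; this miss is smaller than the card's mean error, 2.7 kcal/mol. At the saddle point, C2-C1 measures 2.18 Å to 2.34 Å in eight of ten of the card's reactions, 2.24 Å by the card's estimate and 2.26 Å in the calculation; O6-C3 measures 2.32 Å to 2.65 Å in eight of ten of the card's reactions, 2.47 Å by the card's estimate and 2.65 Å in the calculation. Judged by how far the bond changes have come, the transition state is early.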